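`C[S:4]Cc1cc(F)cc(F)c1.C[CH2:3][Cl:5]`

Let me start with what is drawn. S4 is a sulfur with two carbon groups on it: a methyl group and a benzyl group. That benzyl ring carries two fluorine atoms. C3 is a methylene carbon with a methyl group on one side and Cl5 on the other. Both partners are neutral as drawn.

Now the whole step: `C[S:4]Cc1cc(F)cc(F)c1.C[CH2:3][Cl:5]>>C[S@@+:4](Cc1cc(F)cc(F)c1)[CH2:3]C.[Cl-:5]`. I read two changes off it: S4-C3 forms and C3-Cl5 breaks. Sulfur ends up with three carbon groups and a positive charge, and chlorine leaves as chloride. As drawn, from left to right, this step is a bimolecular alkylation of a sulfide by an alkyl halide to a sulfonium salt.

How high should the barrier be? I start from a forecast made from the structures alone. The forecaster reasoned that soft, polarizable sulfur should be a good attacker at saturated carbon. It reasoned that the two fluorines would slightly lower the electron availability at sulfur. The forecaster expected the primary carbon to be open to backside attack. The forecaster thought that the neighbouring methyl group would add only mild hindrance. The forecaster judged that chloride would raise the barrier as a weaker leaving group than bromide or iodide. It reasoned that creating charge from neutral partners would cost real energy.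

For the end point, the forecaster expected the separated sulfonium and chloride to lie close to the reactants and a little uphill. It reasoned that the strong carbon-chlorine bond would push that way, and it thought the fluorinated benzyl group would push further.

I have those expectations down. Now I need a number, and I need to fix what it means. Unless something else is named, an energy here is an electronic energy at ωB97M-V/def2-TZVP on geometries from B3LYP-D3(BJ)/ma-def2-SVP (with p functions on hydrogen) in a conductor-like polarizable continuum model of acetonitrile, and a barrier is counted from the separated molecules; the geometries were optimised in that medium too. The calculation arrives at a barrier in electronic energy above the separated molecules at ωB97M-V/def2-TZVP//B3LYP-D3(BJ)/ma-def2-SVP (with p functions on hydrogen) in a conductor-like polarizable continuum model of acetonitrile that comes to 22.9 kcal/mol. The blind forecast of 26.0 kcal/mol for the barrier in electronic energy above the separated molecules at ωB97M-V/def2-TZVP//B3LYP-D3(BJ)/ma-def2-SVP (with p functions on hydrogen) in a conductor-like polarizable continuum model of acetonitrile lies 3.1 kcal/mol over the calculated value.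

That is one number for one saddle point. I now walk through the other kinds of energy, one at a time. With zero-point energy included, I write down a barrier in electronic energy with zero-point energy above the separated molecules at ωB97M-V/def2-TZVP//B3LYP-D3(BJ)/ma-def2-SVP (with p functions on hydrogen) in a conductor-like polarizable continuum model of acetonitrile that comes to 22.9 kcal/mol. Going from electronic energy to electronic energy with zero-point energy at B3LYP-D3(BJ)/ma-def2-SVP (with p functions on hydrogen) in a conductor-like polarizable continuum model of acetonitrile moves the barrier, counted from the separated molecules, by 0.0 kcal/mol, which counts as about the same.

Enthalpy is my next stop, and I note a barrier in enthalpy above the separated molecules at ωB97M-V/def2-TZVP//B3LYP-D3(BJ)/ma-def2-SVP (with p functions on hydrogen) in a conductor-like polarizable continuum model of acetonitrile that comes to 23.2 kcal/mol. Going from electronic energy to enthalpy at B3LYP-D3(BJ)/ma-def2-SVP (with p functions on hydrogen) in a conductor-like polarizable continuum model of acetonitrile moves the barrier, counted from the separated molecules, by 0.3 kcal/mol, which counts as about the same.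

For free energy in the harmonic treatment I get a barrier in free energy (harmonic, 1 atm) above the separated molecules at ωB97M-V/def2-TZVP//B3LYP-D3(BJ)/ma-def2-SVP (with p functions on hydrogen) in a conductor-like polarizable continuum model of acetonitrile that comes to 33.9 kcal/mol. Going from electronic energy to free energy (harmonic, 1 atm) at B3LYP-D3(BJ)/ma-def2-SVP (with p functions on hydrogen) in a conductor-like polarizable continuum model of acetonitrile raises the barrier, counted from the separated molecules, by 11.0 kcal/mol.

Low modes after Grimme means that each vibration's entropy lies between that of a harmonic oscillator and that of a free rotor, the softer vibration sitting closer to the rotor, while zero-point energy and enthalpy stay harmonic. That treatment brings me to a barrier in free energy (low modes after Grimme, 1 atm) above the separated molecules at ωB97M-V/def2-TZVP//B3LYP-D3(BJ)/ma-def2-SVP (with p functions on hydrogen) in a conductor-like polarizable continuum model of acetonitrile that comes to 35.1 kcal/mol. Going from electronic energy to free energy (low modes after Grimme, 1 atm) at B3LYP-D3(BJ)/ma-def2-SVP (with p functions on hydrogen) in a conductor-like polarizable continuum model of acetonitrile raises the barrier, counted from the separated molecules, by 12.2 kcal/mol.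

Last comes the standard state. Back in the harmonic treatment, I find a barrier in free energy (harmonic, 1 M) above the separated molecules at ωB97M-V/def2-TZVP//B3LYP-D3(BJ)/ma-def2-SVP (with p functions on hydrogen) in a conductor-like polarizable continuum model of acetonitrile that comes to 32.0 kcal/mol. With the low modes after Grimme, I note a barrier in free energy (low modes after Grimme, 1 M) above the separated molecules at ωB97M-V/def2-TZVP//B3LYP-D3(BJ)/ma-def2-SVP (with p functions on hydrogen) in a conductor-like polarizable continuum model of acetonitrile that comes to 33.2 kcal/mol.

Now, where does the step lead? I start with a reaction energy of -1.6 kcal/mol in electronic energy between the minima at the two ends of the path at ωB97M-V/def2-TZVP//B3LYP-D3(BJ)/ma-def2-SVP (with p functions on hydrogen) in a conductor-like polarizable continuum model of acetonitrile. I set down a reaction energy of -5.3 kcal/mol in electronic energy between the minima at the two ends of the path at B3LYP-D3(BJ)/ma-def2-SVP (with p functions on hydrogen) in a conductor-like polarizable continuum model of acetonitrile. The two sides give a reaction energy of 0.8 kcal/mol in electronic energy between the separate, relaxed molecules of the two sides at ωB97M-V/def2-TZVP//B3LYP-D3(BJ)/ma-def2-SVP (with p functions on hydrogen) in a conductor-like polarizable continuum model of acetonitrile. The blind forecast of 4.0 kcal/mol for the reaction energy in electronic energy between the separate, relaxed molecules of the two sides at ωB97M-V/def2-TZVP//B3LYP-D3(BJ)/ma-def2-SVP (with p functions on hydrogen) in a conductor-like polarizable continuum model of acetonitrile lies 3.2 kcal/mol over the calculated value.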